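B: How close do the two reacting carbons stand at the transition state, and how high does the barrier lie?

A: Take the two structures: `n1nnc(Cc2cc(c[c:5]c2N(C(=O)c2ccc(cc2)S(N(c2ccc(cc2)Cl)C)(=O)=O)C[CH:6]=[CH2:8])Br)[nH]1>>C1[C@@H:6]([CH2:8])[c:5]2cc(cc(c2N1C(=O)c1ccc(cc1)S(N(c1ccc(cc1)Cl)C)(=O)=O)Cc1[nH]nnn1)Br`.

The change drawn is a closure of a five-membered ring by an aryl radical onto an allyl group.

B: Which bonds change?

A: In the reactant, C5 is the ring carbon that carries the unpaired electron, and C6 is the inner carbon of the allyl double bond. C6-C5 forms, and C8-C6 drops to a single bond. In the product, C8 is a methylene carbon outside the new ring and bears the unpaired electron.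

B: What stands next to the reacting atoms?

A: The ring carbon beside C5 carries the amide nitrogen, and one methylene group joins that nitrogen to C6. Both reacting carbons belong to one molecule. On the aromatic ring, one carbon lies between C5 and the carbon bearing bromine. The tetrazole ring hangs from a methylene group on the other side of the nitrogen-bearing carbon.

B: How far apart are C5 and C6 in the transition structure, and how much has the double bond stretched there?

A: The calculation gives C6-C5 at 2.35 Å at the saddle point, beside a C8-C6 length of 1.34 Å at the saddle point.

B: And the two sides of the step?

A: One side gives C8-C6 of length 1.33 Å at the path's start. The other gives a C8-C6 length of 1.48 Å in the path's last minimum, with C6-C5 at 1.52 Å at the product end of the path.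

B: What is the barrier?

A: For the energies, the zero is the minimum on the reactant side, in gas-phase electronic energy. Both geometries and energies rest on OrbMol v2 (a neural network potential). This step has a barrier of 1.9 kcal/mol. The path began from one starting conformer.

B: And where does the step finish?

A: The calculation closes it with a -36.5 kcal/mol reaction energy from start to end of the path. The potential mimics ωB97M-V/def2-TZVPD.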